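`[N-:9]=[N+:3]=[O:6].N#CCOC(=O)[CH:4]=[CH2:8]`

Bonds O6-C4 and N9-C8 have to form, O6-N3 drops to a single bond and C4-C8 drops to a single bond, in `[N-:9]=[N+:3]=[O:6].N#CCOC(=O)[CH:4]=[CH2:8]>>N#CCOC(=O)[C@@H:4]1[O:6][N:3]=[N:9][CH2:8]1`. The step drawn here, read from left to right, is a 1,3-dipolar cycloaddition of nitrous oxide to an alkene.

Nitrous oxide, `[N-:9]=[N+:3]=[O:6]`, is a chain of three atoms: N9, N3 and O6. As drawn, N9 is a terminal nitrogen with a formal negative charge, N3 is the central nitrogen with a formal positive charge, and O6 is a terminal oxygen bonded to N3 alone. Double bonds join N9 to N3 and N3 to O6.

The alkene, `N#CCOC(=O)[CH:4]=[CH2:8]`, has its double bond between C4 and C8. C8 is the unsubstituted end: a methylene carbon with two hydrogens and C4 as its one carbon neighbour. C4 carries one hydrogen and the ester group, attached through the carbonyl carbon. The single-bonded oxygen of that ester leads to a methylene group, and this methylene carries the cyano group. The ester group and the cyano group stand outside the bonds that change in the drawn reaction.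

The two partners join end to end. O6, the oxygen end of nitrous oxide, goes to C4, the carbon bearing the ester group, and O6-C4 is a new bond. N9, the nitrogen end, goes to C8, the methylene end of the alkene, and N9-C8 is a new bond.

The product, `N#CCOC(=O)[C@@H:4]1[O:6][N:3]=[N:9][CH2:8]1`, is a five-membered ring of C4, O6, N3, N9 and C8, in that order around the ring. It holds two carbons, one oxygen and two nitrogens. In it the link between C4 and C8 is a single bond, the link between O6 and N3 is a single bond, and the double bond of the ring lies between N3 and N9. N9-N3 is drawn as a double bond on both sides of the arrow. The formal charges on N9 and N3 are absent from the drawn product. C4 is a stereocentre as drawn, bonded to O6, C8, the ester group and its hydrogen. C8 remains a methylene, now bonded to N9 and C4.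

At the saddle point the reacting atoms form a ring of five atoms, and the ester's carbonyl group is s-cis to the reacting C4-C8 double bond.

At B3LYP-D3(BJ)/def2-SVP in the gas phase: electronic energies, counted from the complex of the two partners; a bond's progress is the share made of its change in Wiberg bond order between the path's two ends. The step has a barrier of 29.2 kcal/mol and a reaction energy of +2.9 kcal/mol. At the saddle point O6-C4 measures 2.11 Å (bond order 0.32) and N9-C8 measures 1.90 Å (bond order 0.51). There the two forming bonds have come 43% of their way on the mean; in its class, 71 steps computed alike, the median is 42% and eight of ten lie between 39% and 46%: this step lies inside that span. Up to a reaction energy of +0.9 kcal/mol, their median, these steps make up the half with the lower reaction energies, with saddle points at a median of 40%; the other half at 44%: in this class the bonds have come less far at the saddle points of the steps with the lower reaction energies; this step is of the half with the higher reaction energies. Three classes computed alike, in the order of their median reaction energies, each with that median and with the median of how far the bonds have come at its saddle points: 205 steps of the kind a 1,3-dipolar cycloaddition of a nitrile sulfide to an alkyne: -75.4 kcal/mol, 18%; 43 steps of the kind a retro-Diels-Alder loss of an alkene from a bicyclooctadiene to an arene: -10.3 kcal/mol, 50%; this step's own class, 71 steps: +0.9 kcal/mol, 42%. For steps of this kind ωB97M-V/def2-TZVP puts the reaction energy about 6 kcal/mol lower than B3LYP-D3(BJ)/def2-SVP does, which would make it about -3 kcal/mol for this step. Whether the step is uphill or downhill therefore depends on the level. ωB97M-V/def2-TZVP also gives this step a barrier of 33.2 kcal/mol. At ωB97M-V/def2-TZVP the median reaction energy for this step's class would be about -5 kcal/mol in place of +0.9 kcal/mol, so over half of the steps counted for it are downhill, not uphill.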